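`CO[NH2:2].[N:6]#[N:9]`

Let us start with the bonds. N2-H2 breaks, N6-H2 forms and N2-N9 forms, all in the same step. On the board we have `CON`, drawn with its labels as `CO[NH2:2]`, and beside it `N#N`, drawn as `[N:6]#[N:9]`. The nitrogen N2 carries the methoxy group through oxygen and two hydrogens, of which H2 is the one that leaves it. The other molecule is simply N6 and N9 joined by a triple bond. In the product, `CO[NH:2]/[N:9]=[N:6]\[H]`, N2 is attached to N9, the former H2 sits on N6, and N6-N9 drops to a double bond. So what we are drawing is the amine nitrogen and its hydrogen adding across the two ends of the triple bond.

Now we trace the atoms that take part: N2, H2, N6, N9, and back to N2. At the saddle point the reacting atoms form a ring of four atoms. The saddle point and the minima on both sides of it are optimised at B3LYP-D3(BJ)/def2-SVP in the gas phase, and every other level we write down is a single point on those structures.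

What do we want to know? How high is the climb from the two separate molecules to this four-atom ring? And by how much does the answer differ when the energy is evaluated at another level on the same structures? Before any energy goes on the board, we fix our convention: unless something else is named, an energy here is an electronic energy at B3LYP-D3(BJ)/def2-SVP in the gas phase, and a barrier is counted from the separated molecules.

We take the shifts one level at a time, beginning with the nearest relative of the geometry's own level. For that one, going from B3LYP-D3(BJ)/def2-SVP to B3LYP/def2-SVP//B3LYP-D3(BJ)/def2-SVP, in electronic energy in the gas phase, raises the barrier, counted from the separated molecules, by 2.1 kcal/mol. Next in our list, going from B3LYP-D3(BJ)/def2-SVP to M06-2X/def2-TZVP//B3LYP-D3(BJ)/def2-SVP, in electronic energy in the gas phase, raises the barrier, counted from the separated molecules, by 15.3 kcal/mol. For the remaining level, going from B3LYP-D3(BJ)/def2-SVP to ωB97M-V/def2-TZVP//B3LYP-D3(BJ)/def2-SVP, in electronic energy in the gas phase, raises the barrier, counted from the separated molecules, by 13.3 kcal/mol.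

With the shifts written down, we can put the barriers themselves beside them in the same order: the barrier in electronic energy above the separated molecules in the gas phase, always with the saddle point and the minima on both sides as optimised at B3LYP-D3(BJ)/def2-SVP, comes to 80.5 kcal/mol at B3LYP-D3(BJ)/def2-SVP, 82.5 kcal/mol at B3LYP/def2-SVP, 95.8 kcal/mol at M06-2X/def2-TZVP and 93.8 kcal/mol at ωB97M-V/def2-TZVP.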